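Let us begin with what stands around the reacting atoms in `c1ccc(C(N(C[CH:1]=[CH2:5])c2c(ccc(C(c3ccc(c(c3)NC(c3c4ccccc4ccc3)=O)O)=O)[c:7]2)O)=O)c2c1cccc2>>C(=O)(c1cccc2ccccc21)N1c2[c:7](c(C(=O)c3cc(NC(c4cccc5c4cccc5)=O)c(cc3)O)ccc2O)[C@@H:1]([CH2:5])C1`. C7 is a ring carbon that carries the unpaired electron, and its two ring neighbours bear the ketone carbonyl and the nitrogen. That nitrogen also bears a naphthoyl group and an allyl group, whose methylene links it to C1, the inner alkene carbon; C5 is the terminal alkene carbon. This is a five-membered ring closure by an aryl radical onto an allyl group. C1-C7 forms, and C5-C1 falls to a single bond. In the product the unpaired electron sits on C5.

What should we look for at the saddle point? The forecaster reasoned that the aryl radical would be very reactive. It thought the new carbon-carbon sigma bond much stronger than the alkene pi bond lost, and it concluded that the transition state would be early. The short tether should hold the alkene near C7, so the barrier should be that of the addition alone. Some cost should appear in the forming ring. The forming C1-C7 bond should be long in an early transition state, and the ring constraint should keep it from growing much longer.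

Now we turn to the geometry. The computation returns C1-C7 of length 2.34 Å in the transition structure and C5-C1 at 1.34 Å in the transition structure. The forecast of 2.32 Å for C1-C7 was 0.02 Å too short. The reactant shows C5-C1 measuring 1.33 Å at the path's start. The product has C5-C1 at 1.48 Å at the end of the path and C1-C7 at 1.53 Å at the product end.

How high is the step? Values are gas-phase electronic energy, counted from the path's first minimum. Behind the energies and coordinates stands OrbMol v2, which is a neural network potential. Here we have a barrier that comes to 1.9 kcal/mol. The blind guess of 6.0 kcal/mol for the barrier turned out 4.1 kcal/mol too high. Where does the step come out? We arrive at a reaction energy that comes to -31.9 kcal/mol from start to end of the path. The barrier rests on a single starting conformer. The potential approximates ωB97M-V/def2-TZVPD.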